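`C[C:4](=[O:7])[O:5][C:2](C)(c1ccccc1)[CH3:3]>>C[C:4]([OH:7])=[O:5].C[C:2](c1ccccc1)=[CH2:3]`

`C[C:4](=[O:7])[O:5][C:2](C)(C=O)[CH3:3]>>C[C:4]([OH:7])=[O:5].C[C:2](C=O)=[CH2:3]`

Taken from left to right as drawn, the one reaction is an ester pyrolysis (syn elimination of an acid from a carboxylic or carbonic ester) and so is the other.

Same in the phenyl member and the formyl member: an acetate ester in which O5 joins the acyl carbon C4 to C2. C4 carries the carbonyl oxygen O7, and C2 carries two methyl groups, one of them being C3 with its hydrogen H3. Each left-hand side is that one ester molecule. Each right-hand side is two molecules: acetic acid and an alkene built on C2 and C3.

Now the bonds. New on the right: H3-O7 forms, so O7 is the hydroxyl oxygen of the acid. Gone from the left: H3-C3 breaks, and C2-O5 breaks, so the ester comes apart into the two molecules. Also, C3-C2 rises to a double bond, O5-C4 rises to a double bond, and C4-O7 drops to a single bond.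

The one group that is changed sits on C2: a phenyl ring in the phenyl member, a formyl group in the formyl member. On the left-hand side it stands directly on C2, an atom whose bonds change, and its own atoms are one bond further off. On the right-hand side it stands on the same atom, now an alkene carbon of the double bond to C3. The acid carries no trace of it and is the same molecule in each reaction.

Both reaction energies are defined alike: the difference between the separate, relaxed molecules of the two sides, with the left-hand side subtracted; in the solvent model no structure is relaxed again: reactants and products stand as optimised in the gas phase; what is compared throughout is the electronic reaction energy at B3LYP-D3(BJ)/def2-SVP; which member has the lower, that is the more negative, reaction energy is said only for differences above 1.0 kcal/mol.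

The phenyl member's reaction energy in the gas phase amounts to 17.6 kcal/mol, the formyl member's to 16.4 kcal/mol, so that the formyl member lies 1.2 kcal/mol lower.

Taken in a conductor-like polarizable continuum model of acetonitrile, the reaction energy is 15.2 kcal/mol in the phenyl member's case and 13.6 kcal/mol in the formyl member's: the formyl member is lower in reaction energy by 1.6 kcal/mol.

On paper, the formyl member's reaction forwards and the phenyl member's backwards add up to an exchange, whose energy is the formyl member's reaction energy less the phenyl member's.

The step from the gas phase to the conductor-like model of acetonitrile changes the reaction energy of the phenyl member by -2.4 kcal/mol and that of the formyl member by -2.8 kcal/mol; the difference was -1.2 kcal/mol and becomes -1.6 kcal/mol: a change of 0.4 kcal/mol.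

In this class, where 156 pairs of 168 reactions are counted, a reaction energy shifts by 2.9 kcal/mol in the median, a difference by 0.3 kcal/mol (sizes only); eight in ten differences change by 0.6 kcal/mol at most; for the 87 pairs that can be ranked in the gas phase, the ranking in the conductor-like model of acetonitrile is the same in 75, reversed in none and too close to call in 12; this pair is part of that count.

If the pair is a new one of this class, estimate the difference in the conductor-like model of acetonitrile by the one in the gas phase; eight times out of ten the two lie within 0.6 kcal/mol; in 75 of the 87 ranked pairs the lower member stays the same; single reaction energies are shifted at least twice as much, 2.9 kcal/mol against 0.3 kcal/mol in the median; whether the continuum model is right in itself, these counts do not say.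

For this pair the rule is off by 0.4 kcal/mol, a miss within the 0.6 kcal/mol that covers eight pairs in ten; and the formyl member keeps the lower reaction energy from the gas phase to the conductor-like model of acetonitrile.

How often such an estimate holds was counted on some computed cases of the class; for further cases it may hold less often.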